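From the structures alone one would think first of two carbon ends of a small molecule closing onto the triple bond of a larger one: `[CH:2]#[N+:6][CH2-:8].COc1ccccc1[C:7]#[C:5]C>>COc1ccccc1[C:7]1=[C:5](C)[CH2:8][N:6]=[CH:2]1`. The step drawn here, read from left to right, is a 1,3-dipolar cycloaddition of a nitrile ylide to an alkyne. Partner A is `[CH:2]#[N+:6][CH2-:8]`, which bears C2, N6 and C8, and partner B is `C[C:5]#[C:7]c1ccccc1OC`, which bears C5 and C7.

In partner A the chain runs from C2 through N6 to C8, with a formal positive charge on N6 and a formal negative charge on C8. In partner B the triple bond C7-C5 carries a methyl group on C5 and an ortho-methoxyphenyl group on C7. Two bonds form, C2-C7 and C8-C5, and a five-membered ring closes, with C2, N6, C8, C5 and C7 as its atoms. The drawing breaks no bond. The triple bond appears in the product as a ring double bond between C7 and C5, with the methylene carbon C8 attached to C5 and an imine unit between N6 and C2.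

The forecaster judged the dipole to be very reactive and electron-rich, and took C8 as its nucleophilic end, probably mistakenly, since in this nitrile ylide that end is usually held to be C2. The forecaster reasoned that the aryl group on C7 could delocalize the negative charge or radical character arising there once C8 attacked C5. It expected C8-C5 to be the shorter of the two forming distances at the transition state, with C2-C7 noticeably longer. The forecaster concluded that a strongly downhill step and so reactive a dipole would give an early transition state. Both forming bonds should still be long there, and the triple bond and the dipole should be only slightly distorted from their reactant shapes. The forecaster argued that nitrile ylides adding to simple alkynes should have low intrinsic barriers. It reasoned that the loss of translational and rotational freedom in a bimolecular step would add an entropic cost to the free energy. It reasoned that the unactivated internal alkyne would add a little more.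

The calculation locates a saddle point with a single imaginary frequency of 390i cm-1, and the path runs in one stage. The structure has C2-C7 measuring 2.47 Å at the transition state, and the forecast of 2.55 Å for C2-C7 came out 0.08 Å too long, which counts as a hit. The other new contact is C8-C5 measuring 2.43 Å. The forecast of 2.20 Å for C8-C5 came out 0.23 Å too short. C2-C7 at the transition state, 2.47 Å, is longer than C8-C5, 2.43 Å. The finished ring has C2-C7 measuring 1.48 Å at the product end of the path and C8-C5 measuring 1.51 Å.

By bond order is meant the Wiberg bond order in the IAO basis, by charge the IAO charge, at B3LYP-D3(BJ)/def2-SVP. The saddle point carries C2-C7 with a bond order of 0.19 at the transition state and C8-C5 with a bond order of 0.22. In the same structure stand C7-C5 with a bond order of 2.51 and N6-C8 with a bond order of 1.45. C2-C7 has covered 17% of the way to its product bond order, and C8-C5 has covered 22% of the way to its product bond order. The two forming bonds have made 20% of their change in bond order on average. The blind forecast that the transition state would be early holds: the transition state is early. Turning to charge, partner A has given up 0.10 e of charge at the transition state, and partner B has taken up 0.10 e of charge at the transition state.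

Energies close the account. What follows is free energy (harmonic, 1 atm) at ωB97M-V/def2-TZVP on geometries from B3LYP-D3(BJ)/def2-SVP in the gas phase wherever nothing else is named, with each barrier counted from the separated molecules. Between the frontier orbitals of the pair, the gap from the HOMO of partner B to the LUMO of partner A at B3LYP-D3(BJ)/def2-SVP, 5.3 eV, is larger than the gap from the HOMO of partner A to the LUMO of partner B at B3LYP-D3(BJ)/def2-SVP, 5.0 eV. Across the whole step the calculation gives a reaction energy of -73.9 kcal/mol in free energy (harmonic, 1 atm) between the separate, relaxed molecules of the two sides at ωB97M-V/def2-TZVP//B3LYP-D3(BJ)/def2-SVP in the gas phase. Going from the gas phase to the SMD (solvation model based on density) continuum model of acetonitrile at B3LYP-D3(BJ)/def2-SVP, in electronic energy, raises the barrier, counted from the separated molecules, by 2.1 kcal/mol. Going from the gas phase to the SMD (solvation model based on density) continuum model of toluene at B3LYP-D3(BJ)/def2-SVP, in electronic energy, raises the barrier, counted from the separated molecules, by 1.5 kcal/mol. As for the climb itself in the calculation, keeping the structures of the saddle point and of the minima on both sides as B3LYP-D3(BJ)/def2-SVP gave them, the barrier in free energy (harmonic, 1 atm) above the separated molecules in the gas phase is 22.5 kcal/mol at B3LYP-D3(BJ)/def2-SVP, 28.0 kcal/mol at B3LYP/6-31G(d), 24.1 kcal/mol at M06-2X/6-311+G(d,p), 25.1 kcal/mol at ωB97X-D/def2-SVP and 24.8 kcal/mol at ωB97M-V/def2-TZVP. The blind forecast of 21.0 kcal/mol for the barrier in free energy (harmonic, 1 atm) above the separated molecules at ωB97M-V/def2-TZVP//B3LYP-D3(BJ)/def2-SVP in the gas phase came out 3.8 kcal/mol too low.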